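`Fc1c(F)c(F)c([C:6]2=[CH:3][CH:8]=[CH:4][CH2:2][S:7]2)c(F)c1F>>Fc1c(F)c(F)c([C:6](/[CH:3]=[CH:8]\[CH:4]=[CH2:2])=[S:7])c(F)c1F`

`COC(=O)[C:6]1=[CH:3][CH:8]=[CH:4][CH2:2][S:7]1>>COC(=O)[C:6](/[CH:3]=[CH:8]\[CH:4]=[CH2:2])=[S:7]`

Each of the two reactions drawn here, read from left to right, is a six-electron ring opening of a 2H-thiopyran, in which the bond from sulfur to the saturated ring carbon breaks, to an open-chain thiocarbonyl compound with a cis middle double bond.

One thing differs between the two structures: the group on C6, a pentafluorophenyl ring in the pentafluorophenyl member and a methoxycarbonyl group in the methoxycarbonyl member. The labels and the rest of the drawing are shared, so one account covers both.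

Each reactant has a six-membered ring of one sulfur and five carbons. Going round it: S7, C6, C3, C8, C4, C2, and back to S7. C3-C6 and C4-C8 are drawn double. C2 is the saturated ring carbon, a methylene bonded to S7 and C4.

The bond that breaks is S7-C2, and that opens the ring. No bond forms between atoms that were unbonded. In the same step, S7-C6 rises to a double bond, C8-C3 rises to a double bond and C2-C4 rises to a double bond, while C3-C6 drops to a single bond and C4-C8 drops to a single bond.

The varied group sits on C6, an atom of both S7-C6 and C3-C6. C6 is bonded to S7, so the group stands next to the sulfur end of the breaking bond, on neither of its two atoms. In the pentafluorophenyl member, C6 is attached to a ring carbon of a benzene ring with fluorine on its five other carbons. In the methoxycarbonyl member, C6 is attached to a carbonyl carbon that also carries a methoxy oxygen.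

Each product is an open chain. C6 is now a thiocarbonyl carbon, with S7 as a terminal sulfur and the group still in place. From C6 the chain runs through C3, C8 and C4 to C2, a terminal methylene, and C8-C3 is the cis double bond.

Both kinds of energy rest on the geometries computed at B3LYP-D3(BJ)/def2-SVP, and the harmonic frequencies are computed there too; which barrier is the lower is said only for gaps over 1.0 kcal/mol; the level B3LYP-D3(BJ)/def2-SVP and the gas phase apply to every barrier here; for either member a barrier is the height above the reactant at its lowest located minimum; 298.15 K and 1 atm, ideal gas, are the conditions of the free energies.

In electronic energy, the pentafluorophenyl member has a barrier of 26.9 kcal/mol and the methoxycarbonyl member one of 28.5 kcal/mol; the pentafluorophenyl member's is the lower by 1.6 kcal/mol.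

For the pentafluorophenyl member the barrier in free energy is 25.2 kcal/mol, for the methoxycarbonyl member it is 26.8 kcal/mol; the gap is 1.6 kcal/mol, and the lower barrier is the pentafluorophenyl member's.

From electronic energy to free energy the pentafluorophenyl member's barrier moves by -1.7 kcal/mol and the methoxycarbonyl member's by -1.7 kcal/mol; the gap, the methoxycarbonyl member's barrier less the pentafluorophenyl member's, stays at +1.6 kcal/mol: unchanged to the tenth.

With 263 pairs of 242 reactions of this class counted, 1.6 kcal/mol is the median size of a barrier's move and 0.2 kcal/mol that of a gap's; eight of ten gaps move by 0.7 kcal/mol or less; among the 160 pairs with a called gap in electronic energy the order is the same in free energy for 150, the other way round for none and too close to call for 10; this pair is one of those counted.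

For a further pair of this class, what the gap is in electronic energy serves as the estimate in free energy, and eight of ten stay within 0.7 kcal/mol of that; the barriers themselves move at least twice as far: 1.6 kcal/mol in the median against 0.2 kcal/mol; how true the harmonic treatment is lies outside these numbers.

This pair's own move of the gap, 0.0 kcal/mol, lies within the 0.7 kcal/mol that covers eight cases of ten; the pentafluorophenyl member has the lower barrier in electronic energy and in free energy alike: the order holds.

How often such an estimate holds was counted on some computed cases of the class; for further cases it may hold less often.

With the geometries unchanged, a better level, ωB97M-V/def2-TZVP, gives electronic barriers of 34.2 kcal/mol for the pentafluorophenyl member and 35.8 kcal/mol for the methoxycarbonyl member.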